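How high is the barrier for this step, and what do the two changing bonds look like at the transition state?

Let us begin with what the forecaster could see, and what not: it had the drawn structures and the list of bonds that change, and it had none of the calculated numbers. So look at the same drawing: `C(c1[nH]nnn1)C[C@H](N)C(=O)[O-:3].c1c(ccc(F)c1)[CH2:6][Br:5]>>[nH]1nnnc1CC[C@H](N)C(=O)[O:3][CH2:6]c1ccc(cc1)F.[Br-:5]`. On the left, the negative charge sits on O3, an oxygen of the carboxylate group of the substrate. That group stands on a carbon that also bears an amine group and a chain of two methylene groups. The chain ends in a five-membered ring of one carbon and four nitrogens, and one of those nitrogens carries a hydrogen. In the fluorobenzyl bromide, C6 is a methylene carbon between the ring and Br5, and fluorine stands across the ring from it. On the right, O3-C6 forms, C6-Br5 breaks, and the negative charge sits on the bromide.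

In kind, the step is a substitution of halide by a carboxylate.

The forecaster reasoned that a bare carboxylate should be a strong nucleophile and that bromide should be a good leaving group. It judged that these two would keep the barrier down. The forecaster argued that the acidic ring hydrogen should steady the charge of the carboxylate in the resting state. It expected that hold to weaken as charge moved towards bromide, and it reasoned that this would add to the barrier. The forecaster reasoned that a stabilised bromide and a new ester should make the step exothermic, and that the transition state should be slightly early to central. It concluded that the carbon-bromine bond should be stretched at the transition state, and that the forming carbon-oxygen bond should remain long.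

Now for the calculation. A neural network potential named OrbMol v2 yielded both energies and geometries. The zero is the two partners' complex, in gas-phase free energy (298 K and 1 atm, low modes after Grimme), where nothing else is named. For this step it gives a 17.4 kcal/mol barrier. The blind guess of 15.0 kcal/mol for the barrier was 2.4 kcal/mol too low. The barrier belongs to one starting conformer.

Next comes the geometry of the saddle point. Charges and Wiberg bond orders were taken from GFN2-xTB. The two changing bonds appear there with O3-C6 with a bond order of 0.33 in the transition structure and C6-Br5 with a bond order of 0.45. Around C6, the optimised structure shows O3-C6-Br5 at 167° at the saddle.

Take the breaking bond: the reactant has C6-Br5 measuring 1.98 Å in the path's first minimum, and the saddle point has C6-Br5 measuring 2.53 Å in the transition structure. The guess of 2.38 Å for C6-Br5 lay 0.15 Å too short. For the forming bond, the product has O3-C6 of length 1.45 Å at the path's end, and the saddle point has O3-C6 at 1.99 Å in the transition structure. The forecast of 2.05 Å for O3-C6 turned out 0.06 Å too long. The potential aims to copy ωB97M-V with def2-TZVPD.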